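Which groups sit on or next to the reacting atoms of `[H]/N=[C:6]([O:4]N)/[C:7](C)=[CH:5]/O>>C[C:7](=[C:6]=N)[CH:5](O)[O:4]N`?

A class here gathers steps in which the same bonds change; in this step a carbon-oxygen bond forms, a carbon-oxygen bond breaks, a carbon-carbon single bond becomes a double bond and a carbon-carbon double bond becomes a single bond; its fellow members are steps that start from one molecule, from two public data sets, recomputed here. Of a structure only the changing bonds, and which of them have an atom in common, decide on membership; 10 non-hydrogen atoms is the largest member's size.

What does the reactant carry at these atoms? It is an open chain with no ring as drawn. C6 is the carbon of an imine, and the imine nitrogen bears one hydrogen. Besides that nitrogen, C6 is bonded to O4 and C7. O4 links C6 to a terminal amino nitrogen, so the whole group on C6 is an aminooxy group. C7 carries a methyl group and is joined to C5 by a double bond. C5 carries one hydrogen and a hydroxyl group, and this end of the chain is an enol.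

Which bonds change between these atoms? The C5-O4 bond forms and the C6-O4 bond breaks. The C7-C5 bond drops to a single bond, and the C6-C7 bond rises to a double bond. At the saddle point, O4, C5, C6 and C7 form a ring of four atoms.

What is new in the product? C5 is now a saturated carbon bearing its hydrogen, its hydroxyl group and the aminooxy group through O4. C6 now has two neighbours, C7 and the imine nitrogen, with a double bond to each, and this cumulated unit is a ketenimine.

One level throughout, B3LYP-D3(BJ)/def2-SVP, geometries and harmonic frequencies included; 298.15 K, an ideal gas at 1 atm; in this class one molecule passes through the saddle point; each barrier is taken from the minimum at the reactant end of the path. The Gibbs free energy of activation is the electronic barrier plus the changes in zero-point energy and thermal enthalpy, plus the entropy term, which is minus the temperature times the change in entropy. In electronic energy the barrier is 63.3 kcal/mol, in free energy 60.9 kcal/mol: this step's correction comes to -2.4 kcal/mol. Four in five of 284 counted steps of the class show a correction from -3.3 kcal/mol to -0.7 kcal/mol, median -2.2 kcal/mol; this step's correction lies inside that range. On a further step of the class take 2.2 kcal/mol off the electronic barrier and keep a margin of 1.5 kcal/mol: that held in at least four of five counted steps. Checked on this step itself: 61.1 kcal/mol from the rule, 60.9 kcal/mol from the calculation, a distance of 0.2 kcal/mol, inside the margin.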